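`C[N-:3][N+:6]#[C:7]c1ccc(F)cc1.C[C:4]#[C:5]C(F)(F)F`

What happens to this cycloaddition when the group on C5 of the alkyne is changed from trifluoromethyl to methylthio?

Let us begin with what the drawings give us, before any energy comes in. One partner is common to both reactions: `C[N-:3][N+:6]#[C:7]c1ccc(F)cc1`, with a methyl group on N3 and a fluorophenyl ring on C7. The other partner is an alkyne with a methyl group on C4 in both cases. In `C[C:4]#[C:5]C(F)(F)F` C5 bears the trifluoromethyl group, and in `CS[C:5]#[C:4]C` C5 bears the methylthio group. The whole reaction, for the trifluoromethyl member, is `C[N-:3][N+:6]#[C:7]c1ccc(F)cc1.C[C:4]#[C:5]C(F)(F)F>>C[n:3]1[n:6][c:7](-c2ccc(F)cc2)[c:5](C(F)(F)F)[c:4]1C`. Two bonds form, C7-C5 and N3-C4. The varied group sits directly on C5, an atom that takes one of these new bonds.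

From these structures alone, what would one expect? The forecaster reasoned that the dipole would pass electron density from its highest occupied orbital into the empty pi orbital of the triple bond. A trifluoromethyl group should pull density out of the triple bond and lower that empty level, which would make the alkyne a better acceptor. The methylthio group was thought to do the opposite, pushing lone-pair density into the triple bond. The forecaster expected the trifluoromethyl member to have the lower barrier, and it guessed a definite size for the gap.

Now for the energies: the setting, unless another is named: electronic energy, ωB97M-V/def2-TZVP//B3LYP-D3(BJ)/def2-SVP, the gas phase, with a barrier measured from the separated molecules. The blind forecast that the trifluoromethyl member would have the lower barrier holds: the barrier in electronic energy above the separated molecules at ωB97M-V/def2-TZVP//B3LYP-D3(BJ)/def2-SVP in the gas phase for the trifluoromethyl member, 3.1 kcal/mol, is lower than that for the methylthio member, 7.9 kcal/mol. On the size of the gap, the blind forecast of 3.0 kcal/mol for the gap by which the trifluoromethyl member would lie below the other, both barriers taken in electronic energy above the separated molecules at ωB97M-V/def2-TZVP//B3LYP-D3(BJ)/def2-SVP in the gas phase, came out 1.8 kcal/mol too small, which counts as a hit. Taken from one member to the other, the barrier in electronic energy above the separated molecules at ωB97M-V/def2-TZVP//B3LYP-D3(BJ)/def2-SVP in the gas phase of the methylthio member lies 4.8 kcal/mol above that of the trifluoromethyl member.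

What do the two transition states look like? One definition comes in here: by bond order is meant the Wiberg bond order in the IAO basis, at B3LYP-D3(BJ)/def2-SVP. Take C7-C5 in each member, the bond that ends on the changed carbon, and then N3-C4. At the transition state of the trifluoromethyl member, N3-C4 and C7-C5 are about equally far along, and at the transition state of the methylthio member, C7-C5 and N3-C4 are about equally far along. Setting the members side by side, the two members are about the same in the mean share of their change in bond order that the two forming bonds have made, the share of its change in bond order that C7-C5 has made, the share of its change in bond order that N3-C4 has made and the synchronicity, all at the transition state. As for the place of the saddle point on the path, the transition state is early in both members.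

The step ends in the two ring products, `Cc1c(C(F)(F)F)c(-c2ccc(F)cc2)nn1C` and `CSc1c(-c2ccc(F)cc2)nn(C)c1C`. For the energy of the whole step, the reaction energy in electronic energy between the separate, relaxed molecules of the two sides at ωB97M-V/def2-TZVP//B3LYP-D3(BJ)/def2-SVP in the gas phase for the trifluoromethyl member, -117.3 kcal/mol, is lower than that for the methylthio member, -113.7 kcal/mol. For one more look at the two barriers, note that the barrier in electronic energy above the separated molecules at B3LYP-D3(BJ)/def2-SVP in the gas phase for the methylthio member, 4.1 kcal/mol, is higher than that for the trifluoromethyl member, -0.7 kcal/mol.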